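Which bonds change when `C[N:8]1[CH2:9][CH2:7][C:1]1=O>>C[N:8]=[C:1]=O.[CH2:9]=[CH2:7]` runs from left to right, and what sits at each reacting atom?

C7-C1 breaks, and C9-N8 breaks. C7-C9 rises to a double bond, and N8-C1 rises to a double bond. Those four bonds make up the entire change, and every other bond stands on both sides as drawn. The step drawn here, read from left to right, is a [2+2] cycloreversion of a beta-lactam to an alkene and an isocyanate.

Now take the left-hand side slowly, atom by atom, with `C[N:8]1[CH2:9][CH2:7][C:1]1=O` in front of you. Its ring has four atoms. Going round from the nitrogen, N8 is joined to C9, C9 to C7, C7 to C1, and C1 back to N8. Look at that list again: the four ring bonds are exactly the four bonds named at the start. N8 is the ring nitrogen, and it carries a methyl group outside the ring. C1 is the carbonyl carbon, with its oxygen attached by a double bond and with N8 and C7 as its two ring neighbours. C7 and C9 are methylene groups, each with two hydrogens. C7 is the one joined to the carbonyl carbon, and C9 is the one joined to the nitrogen. Neither carries any group beyond its hydrogens.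

On the right, two separate molecules stand where the ring was. In `[CH2:9]=[CH2:7]`, which is ethene, C7 and C9 each bear two hydrogens and now share a double bond. In `C[N:8]=[C:1]=O`, which is methyl isocyanate, C1 now bears two double bonds, one to N8 and one to the oxygen, and N8 bears the methyl group and its double bond to C1.

B3LYP-D3(BJ)/def2-SVP, gas phase, for energies, geometries and harmonic frequencies alike; in this class one molecule passes through the saddle point, and both barriers count from the reactant at its lowest located minimum. Added here is the change in zero-point energy, the energy that a molecule's vibrations keep even at absolute zero. A correction of -3.5 kcal/mol leads from 59.0 kcal/mol in electronic energy to 55.5 kcal/mol with zero-point energy. 43 reactions of the class are counted: their median correction is -3.3 kcal/mol, and four of five run from -3.5 kcal/mol to -2.5 kcal/mol. A margin of 0.8 kcal/mol around the electronic barrier less 3.3 kcal/mol took in at least four in five of these reactions: keep it for a further reaction. For this reaction the median correction gives 55.7 kcal/mol, the computed barrier 55.5 kcal/mol: a gap of 0.2 kcal/mol, inside the margin.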